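`COC(OC)[CH2:7][C:4](C)(C)[Se@@:3](C)=[O:6]`

Look with me at the selenium end of this molecule. Se3 carries a methyl group and the oxygen O6, and it is bonded to C4, which bears two methyl groups of its own. Next door stands C7, a methylene carbon, joined to a carbon that bears two methoxy groups. Here is the reaction as drawn: `COC(OC)[CH2:7][C:4](C)(C)[Se@@:3](C)=[O:6]>>COC(OC)[CH:7]=[C:4](C)C.C[Se:3][OH:6]`. As drawn, from left to right, this step is a selenoxide syn elimination. What changes between the two sides? Take H7 on C7 and ask where you find it in the products: on O6. H7 passes from C7 to O6, with the H7-C7 bond breaking and the H7-O6 bond forming. And what happens at selenium? The C4-Se3 bond breaks, and the Se3-O6 bond drops to a single bond. Now look at the carbon chain: the C7-C4 bond rises to a double bond, and this gives you an alkene with two methyl groups on C4. What is the second product? It is a small molecule with a methyl group on Se3, and with O6 standing between Se3 and H7.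

Each barrier stands above the reactant at its lowest located minimum; one level serves throughout, B3LYP-D3(BJ)/def2-SVP, and the energies are electronic; no structure was relaxed in a solvent model: each such model acts on the gas-phase geometries as they are. This step's barrier stands at 18.6 kcal/mol in a conductor-like polarizable continuum model of acetonitrile and at 18.3 kcal/mol in the SMD (solvation model based on density) continuum model of acetonitrile, a shift of -0.3 kcal/mol with the change of model. Across the 148 steps counted in this class, the shifts centre on a median of -0.4 kcal/mol, with eight of ten inside -0.7 kcal/mol to -0.1 kcal/mol; this step, itself counted, lies within that span. As for a further step of this class, its barrier in the conductor-like model of acetonitrile less 0.4 kcal/mol stands for the one in the SMD model of acetonitrile, in most cases within 0.3 kcal/mol, the span's greatest distance from the median; the margin is on the shift alone, not on how true either model is; more than half of the median shift is margin here (0.3 kcal/mol of 0.4 kcal/mol): the direction carries to a further step, the size much less so. Taking this step as the case, 18.6 kcal/mol less 0.4 kcal/mol is 18.2 kcal/mol, while the SMD model of acetonitrile gives 18.3 kcal/mol, a distance of 0.1 kcal/mol, inside the margin; had nothing been taken off, 0.3 kcal/mol would lie between the two.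

How often such an estimate holds was counted on some computed cases of the class; for further cases it may hold less often.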